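In `Cl[C:7][CH2:4]C1CCC1>>Cl/[CH:7]=[CH:4]/C1CCC1`, H4-C7 forms. H4-C4 breaks. The step drawn here, read from left to right, is a 1,2-shift of hydrogen in a singlet carbene.

What sits on the two reacting carbons? C7 carries the chlorine and, as drawn, no hydrogen. C4 carries H4, a second hydrogen and the cyclobutyl ring. That ring has four carbon atoms. What changes beyond the two bonds named? C4-C7 rises to a double bond in the product.

H4 has to cross from C4 to C7, two atoms that are bonded to each other. Where does it stand on the way? The path starts with H4-C4 at 1.12 Å at the reactant end of the path and ends with H4-C7 at 1.09 Å at the product end of the path. Between those ends, the optimised saddle point, with a single imaginary frequency of 1049i cm-1, has lengths of 1.32 Å for H4-C7 and 1.31 Å for H4-C4 at the transition state.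

How far has each bond come there? Bond orders are Wiberg bond orders in the IAO basis and charges are IAO charges, at B3LYP-D3(BJ)/def2-SVP. The saddle point carries H4-C7 with a bond order of 0.45 at the transition state and H4-C4 with a bond order of 0.46. In terms of progress, H4-C7 stands at 45% of its change in bond order, and H4-C4 stands at 48% of its change in bond order. The carbon-carbon link appears as C4-C7 with a bond order of 1.45.

Where does that place the saddle point between reactant and product? This is a central transition state, with a synchronicity of 0.97 at the transition state. The path has a single stage.

Which of the two carbons gives up electrons as the hydrogen crosses? The calculation has -0.26 e on C4 at the reactant end of the path and -0.11 e on C4 at the transition state. For the other carbon, the computed charges are -0.15 e on C7 at the reactant end of the path and -0.28 e on C7 at the transition state.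

How high is the climb, and where does the step end? Unless something else is named, an energy here is a free energy (harmonic, 1 M) at ωB97M-V/def2-TZVP on geometries from B3LYP-D3(BJ)/def2-SVP in the gas phase, and a barrier is counted from the reactant at its lowest located minimum. The calculation gives a barrier in free energy (harmonic, 1 M) above the reactant at its lowest located minimum at ωB97M-V/def2-TZVP//B3LYP-D3(BJ)/def2-SVP in the gas phase that comes to 7.3 kcal/mol. The step ends with a -56.7 kcal/mol reaction energy in free energy (harmonic, 1 M) between the separate, relaxed molecules of the two sides at ωB97M-V/def2-TZVP//B3LYP-D3(BJ)/def2-SVP in the gas phase.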